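The reactant `C[C:5](=O)[N:7](C)C[C:4](N)=[O:3]` holds two amide groups joined through one methylene group. N7 bears a methyl group, the acetyl carbon C5 and that methylene group. On the other side of the methylene group stands C4, which carries an amino group and the doubly bonded oxygen O3. In the product `C[C:5](=O)[O:3][C:4]1(N)C[N:7]1C` the acetyl group sits on O3 as an ester, and N7, the methylene carbon and C4 make up a ring of three atoms, with the amino group and the ester oxygen both on C4. Reading one drawing against the other, N7-C4 forms, C5-O3 forms, N7-C5 breaks, and C4-O3 drops to a single bond. The four reacting atoms N7, C5, O3 and C4 make up a ring of four atoms at the transition state.

What would one expect from these drawings alone? The forecaster reasoned that O3 should attach to C5 and make it a tetrahedral-like centre, from which N7 could then depart. It therefore expected C5-O3 to change before N7-C5. The forecaster thought that N7 would be able to attack C4 only once its lone pair was no longer shared with the acetyl carbonyl group. A phase of acyl transfer and then a phase of ring closure, over one saddle, should in its view give a path in two stages. The forecaster argued that the product would lie well above the reactant because two conjugated amides are given up for a three-membered ring, so the transition state should be late. For the same reasons, and because a whole acyl group would move with no proton relay, it expected a very high barrier.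

Two conventions are needed for following the path: energies are given in electronic energy at B3LYP-D3(BJ)/def2-SVP in the gas phase, unless something else is named, and a barrier is counted from the minimum at the reactant end of the path, and the bond orders are of Wiberg's kind, in the IAO basis.

The place to look at in the molecule is the four-membered ring at the top of the profile, where the two new contacts and the old amide bond can be set side by side: 44% into the stretch of the path in which the bonds change, the electronic energy at B3LYP-D3(BJ)/def2-SVP in the gas phase stands at 70.9 kcal/mol above the minimum at the reactant end of the path; N7-C4 is 1.71 Å long (bond order 0.55), C5-O3 is 1.61 Å long (0.61), N7-C5 is 1.79 Å long (0.50). On the position of this point: the blind forecast that the transition state would be late does not hold: judged by how far the bond changes have come, the transition state is central.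

The next thing to look at is the pair of bonds at N7, the one to the acetyl carbon and the one to C4. The calculation gives that along the path N7-C5 and N7-C4 change together. On the sequence at C5: the blind forecast that C5-O3 would change before N7-C5 along the path stays open: the calculation does not settle it. On the shape of the path: the forecast that the path would run in two stages does not hold: the path has a single stage.

Beyond the summit the question is where the acetyl carbon stands relative to N7, and what the three-membered ring looks like: 75% into the stretch of the path in which the bonds change, the electronic energy at B3LYP-D3(BJ)/def2-SVP in the gas phase stands at 56.5 kcal/mol above the minimum at the reactant end of the path; N7-C4 is 1.45 Å long (bond order 0.92), C5-O3 is 1.41 Å long (0.91), N7-C5 is 2.32 Å long (0.06).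

There remains the height of the climb. For the path itself the calculation gives a barrier of 70.9 kcal/mol in electronic energy above the minimum at the reactant end of the path at B3LYP-D3(BJ)/def2-SVP in the gas phase. Single-point energies on the same geometries give a barrier of 68.5 kcal/mol in electronic energy above the minimum at the reactant end of the path at ωB97M-V/def2-TZVP//B3LYP-D3(BJ)/def2-SVP in the gas phase. On the height: the blind forecast of 55.0 kcal/mol for the barrier in electronic energy above the minimum at the reactant end of the path at B3LYP-D3(BJ)/def2-SVP in the gas phase came out 15.9 kcal/mol too low.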